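Take the drawing `C[Si](C)(C)O[C:4]1=[CH:2][CH2:9][CH:3]=[C:5](C)[CH2:10]1>>C[Si](C)(C)O[c:4]1[cH:2][cH:9][cH:3][c:5](C)[cH:10]1.[H][H]` and look at what sits on the reacting atoms. The ring has six members. C10 carries H10 and stands between C4, which bears the trimethylsilyloxy group, and C5, which bears the methyl group. C9 carries H9 and stands between C2 and C3, each of which has one hydrogen. Are C9 and C10 bonded to each other? No: they connect through C2 and C4 on one side, and through C3 and C5 on the other.

The step drawn here, read from left to right, is a loss of dihydrogen from a cyclohexa-1,4-diene to an arene.

What has to change? H9-C9 and C10-H10 break, and H9-H10 forms. C9-C3, C9-C2, C5-C10 and C10-C4 are drawn single in the diene, and they gain double-bond character. So how high is the saddle point on this path? And when you hear "the barrier", what are you being told: counted from where, by which method, in which medium?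

Before any number, you need the convention: what follows is electronic energy at ωB97M-V/def2-TZVP on geometries from B3LYP-D3(BJ)/def2-SVP in the gas phase wherever nothing else is named, with each barrier counted from the reactant at its lowest located minimum. The saddle point of this step carries a 52.7 kcal/mol barrier in electronic energy above the reactant at its lowest located minimum at ωB97M-V/def2-TZVP//B3LYP-D3(BJ)/def2-SVP in the gas phase.

From where else can you count? The reactant here is one molecule, and the path has a minimum at its reactant end. That minimum is a starting point of its own. On this path the saddle point shows a 52.7 kcal/mol barrier in electronic energy above the minimum at the reactant end of the path at ωB97M-V/def2-TZVP//B3LYP-D3(BJ)/def2-SVP in the gas phase.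

Now turn to the method. What does each one give for the same structures? Keeping the structures of the saddle point and of the minima on both sides as B3LYP-D3(BJ)/def2-SVP gave them, the barrier in electronic energy above the reactant at its lowest located minimum in the gas phase is 48.7 kcal/mol at B3LYP-D3(BJ)/def2-SVP, 54.1 kcal/mol at ωB97X-D/6-311+G(d,p), 53.7 kcal/mol at ωB97X-D/def2-SVP and 52.7 kcal/mol at ωB97M-V/def2-TZVP.

How does each step away from the geometry's own level look when you write it as a shift? Going from B3LYP-D3(BJ)/def2-SVP to ωB97X-D/6-311+G(d,p)//B3LYP-D3(BJ)/def2-SVP, in electronic energy in the gas phase, raises the barrier, counted from the reactant at its lowest located minimum, by 5.4 kcal/mol. In the same way, going from B3LYP-D3(BJ)/def2-SVP to ωB97X-D/def2-SVP//B3LYP-D3(BJ)/def2-SVP, in electronic energy in the gas phase, raises the barrier, counted from the reactant at its lowest located minimum, by 4.9 kcal/mol.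

And the medium, does it move the number? Take the continuum models one pair at a time. Going from the gas phase to a conductor-like polarizable continuum model of acetonitrile at B3LYP-D3(BJ)/def2-SVP, in electronic energy, moves the barrier, counted from the reactant at its lowest located minimum, by 0.6 kcal/mol, which counts as about the same; going from the gas phase to the SMD (solvation model based on density) continuum model of acetonitrile at B3LYP-D3(BJ)/def2-SVP, in electronic energy, moves the barrier, counted from the reactant at its lowest located minimum, by 0.4 kcal/mol, which counts as about the same. For the second pair, going from the gas phase to a conductor-like polarizable continuum model of toluene at B3LYP-D3(BJ)/def2-SVP, in electronic energy, moves the barrier, counted from the reactant at its lowest located minimum, by 0.3 kcal/mol, which counts as about the same; going from the gas phase to the SMD (solvation model based on density) continuum model of toluene at B3LYP-D3(BJ)/def2-SVP, in electronic energy, moves the barrier, counted from the reactant at its lowest located minimum, by 0.0 kcal/mol, which counts as about the same.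

Where does the step lead? The step has a reaction energy in electronic energy between the minima at the two ends of the path at B3LYP-D3(BJ)/def2-SVP in the gas phase that comes to -0.6 kcal/mol. The path has a reaction energy in electronic energy between the minima at the two ends of the path at ωB97M-V/def2-TZVP//B3LYP-D3(BJ)/def2-SVP in the gas phase that comes to 2.1 kcal/mol.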